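A forecaster working blind could see the structures, the bonds that change, the level, the medium and the question asked; it could see no number of the calculation. The reaction as drawn is `[CH:9]#[N+:7][CH2-:2].Fc1cc(F)cc(C[C:4]#[CH:8])c1>>Fc1cc(F)cc(C[C:4]2=[CH:8][CH:9]=[N:7][CH2:2]2)c1`. As drawn, from left to right, this step is a 1,3-dipolar cycloaddition of a nitrile ylide to an alkyne. Partner A is `[CH:9]#[N+:7][CH2-:2]`, which bears C2, N7 and C9, and partner B is `[CH:8]#[C:4]Cc1cc(F)cc(F)c1`, which bears C4 and C8.

In partner A, C2 carries the formal negative charge and N7 the formal positive charge, while C9 bears one hydrogen and is triply bonded to N7. In partner B, C8 is the terminal alkyne carbon with its hydrogen. C4 is the internal alkyne carbon, and it carries a methylene group leading to a benzene ring with two fluorine atoms. The new bonds in the drawing are C9-C8 and C2-C4, and both C8-C4 and C9-N7 drop to double bonds. The product holds a five-membered ring of one nitrogen and four carbons.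

The forecaster judged partner A to be a reactive dipole and partner B to be an essentially unactivated alkyne. It reasoned that the methylene group would insulate the alkyne from the difluorophenyl ring. The forecaster assumed, probably wrongly, that the filled orbital of the dipole would be concentrated on C2; in a nitrile ylide that orbital is usually largest on the nitrile carbon, here C9. It reasoned that donation from this orbital into the empty orbital of the alkyne would govern the step. Joining two molecules into one ring should add an entropic cost to the barrier in free energy. C9-C8 should be the shorter of the two forming bonds at the saddle point because C8 would be the more accessible alkyne carbon and, on the same probably mistaken premise, C9 the more electrophilic end of the dipole, though it is usually the nucleophilic end. C2-C4 should stay longer because C4 would bear the alkyl group. The forecaster concluded that the reactive dipole and a strongly exothermic ring closure would place the transition state early.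

The setting, unless another is named: free energy (low modes after Grimme, 1 atm), ωB97M-V/def2-TZVP//B3LYP-D3(BJ)/def2-SVP, the gas phase, with a barrier measured from the separated molecules. The balance of the whole step comes to a reaction energy of -76.1 kcal/mol at ωB97M-V/def2-TZVP//B3LYP-D3(BJ)/def2-SVP in the gas phase, in free energy (low modes after Grimme, 1 atm), between the separate, relaxed molecules of the two sides. The climb to the saddle point is the next question, and its electronic part comes first: the calculation has a barrier of 6.2 kcal/mol at B3LYP-D3(BJ)/def2-SVP in the gas phase, in electronic energy, above the separated molecules. The cost of reshaping the partners enters here, since the electronic distortion energy of partner B at B3LYP-D3(BJ)/def2-SVP in the gas phase, 7.6 kcal/mol, is smaller than that of partner A, 10.5 kcal/mol. Set beside that cost stands an electronic interaction energy of -11.8 kcal/mol between the two distorted partners at the transition state at B3LYP-D3(BJ)/def2-SVP in the gas phase. Two continuum media then show what surrounding the molecules does to the electronic climb. At B3LYP-D3(BJ)/def2-SVP, in electronic energy, the SMD (solvation model based on density) continuum model of toluene in place of the gas phase raises the barrier, counted from the separated molecules, by 1.3 kcal/mol. At B3LYP-D3(BJ)/def2-SVP, in electronic energy, the SMD (solvation model based on density) continuum model of acetonitrile in place of the gas phase raises the barrier, counted from the separated molecules, by 2.4 kcal/mol. With the saddle point and the minima on both sides kept as optimised at B3LYP-D3(BJ)/def2-SVP, the barrier in free energy (low modes after Grimme, 1 atm) above the separated molecules in the gas phase comes to 19.7 kcal/mol at B3LYP-D3(BJ)/def2-SVP, 18.1 kcal/mol at B3LYP-D3(BJ)/6-31G(d), 20.1 kcal/mol at M06-2X/6-31G(d), 19.8 kcal/mol at PBE0-D3(BJ)/def2-TZVP and 22.2 kcal/mol at ωB97M-V/def2-TZVP. The blind forecast of 19.0 kcal/mol for the barrier in free energy (low modes after Grimme, 1 atm) above the separated molecules at ωB97M-V/def2-TZVP//B3LYP-D3(BJ)/def2-SVP in the gas phase proved 3.2 kcal/mol too low.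

The shape of the route and the geometry of its saddle point come next. The path has a single stage. The finished ring has C9-C8 at 1.47 Å at the product end of the path and C2-C4 at 1.51 Å. The optimised saddle point has C9-C8 at 2.42 Å at the transition state. The forecast of 2.25 Å for C9-C8 proved 0.17 Å too short. For the other forming bond, the same structure has C2-C4 at 2.47 Å. The forecast of 2.50 Å for C2-C4 proved 0.03 Å too long, which counts as a hit.

The motion across this point is described by a single imaginary frequency of 426i cm-1. C9-C8 makes up 48% of the stretching of the two forming bonds in the imaginary mode, and C2-C4 makes up 52% of the stretching of the two forming bonds in the imaginary mode. How far the electrons have moved is a separate matter. The charges are IAO charges and the bond orders are of Wiberg's kind, in the IAO basis, at B3LYP-D3(BJ)/def2-SVP. Between the partners, partner A has given up 0.10 e of charge at the transition state, and partner B has taken up 0.10 e of charge at the transition state. Among the bonds present from the start, the structure has a C8-C4 bond order of 2.63 at the transition state and an N7-C2 bond order of 1.47. For the new bonds, the bond order of C9-C8 at the transition state, 0.23, and that of C2-C4, 0.21, are about the same. The same structure has a synchronicity of 0.99 at the transition state. In terms of progress along the path, the two forming bonds have made 21% of their change in bond order on average at the transition state. The blind forecast that the transition state would be early holds: the saddle point is early.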